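The bonds to be made and broken can be read, atom label by atom label, from this drawing: `C[C:7](C)([CH:4](C(F)(F)F)C(F)(F)F)[N+:2](C)(C)[O-:5]>>C[C:7](C)=[C:4](C(F)(F)F)C(F)(F)F.C[N:2](C)[OH:5]`. As drawn, from left to right, this step is a Cope elimination. One bond is new on the product side: H4-O5, an oxygen-hydrogen bond. Two are gone: H4-C4, a carbon-hydrogen bond, and C7-N2, a carbon-nitrogen bond. H4 passes from C4 to O5, and C4-C7, drawn single on the left, rises to a double bond on the right.

The left side is one molecule, the amine oxide `C[C:7](C)([CH:4](C(F)(F)F)C(F)(F)F)[N+:2](C)(C)[O-:5]`. N2 carries a formal positive charge, and O5, bonded to N2 alone, carries a formal negative charge. N2 also bears two methyl groups and C7. The four partners of C7 are N2, C4 and two methyl groups, with no hydrogen among them. The four partners of C4 are C7, H4 and two trifluoromethyl groups, and H4 is the one hydrogen on that carbon. O5 and H4 start in the same molecule, and the drawing shows no outside reagent.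

The right side is two molecules. The alkene `C[C:7](C)=[C:4](C(F)(F)F)C(F)(F)F` has two methyl groups on C7 at one end of its double bond and two trifluoromethyl groups on C4 at the other. The second molecule is the dimethylhydroxylamine `C[N:2](C)[OH:5]`, in which N2 bears two methyl groups and O5, and O5 bears the former H4. Neither product carries a formal charge.

The energies are electronic, in the gas phase; the two levels differ in how the energy is computed, not in the structures: the geometries are those of B3LYP-D3(BJ)/def2-SVP; each reaction energy is taken between the separate, relaxed molecules of the two sides. For this step the calculation gives a reaction energy of -10.6 kcal/mol at B3LYP/def2-SVP and of 0.6 kcal/mol at B3LYP-D3(BJ)/def2-SVP; that is a shift of +11.2 kcal/mol; the reaction energy's sign turns between the two levels. Over 81 counted steps of this class, the shift has a median of +8.3 kcal/mol, eight of ten from +6.8 kcal/mol to +10.5 kcal/mol; not among those counted, this step lies over that span. With a further step of this class in hand, its reaction energy at B3LYP/def2-SVP plus 8.3 kcal/mol stands for the one at B3LYP-D3(BJ)/def2-SVP, allowing 2.2 kcal/mol, that span's farthest reach from its median; what the margin covers is the shift's spread among the counted steps, not the error of either level. On this step: -10.6 kcal/mol plus 8.3 kcal/mol gives -2.3 kcal/mol; the calculation at B3LYP-D3(BJ)/def2-SVP has 0.6 kcal/mol; the two values lie 2.9 kcal/mol apart, outside the margin; if the 8.3 kcal/mol is left out, the gap comes to 11.2 kcal/mol.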